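Which groups sit on or next to the reacting atoms in `C[C:8]#[N+:7][CH-:4]/[C:1](C1CC1)=[N:6]/C>>C[c:8]1[n:7][cH:4][c:1](C2CC2)[n:6]1C`?

As drawn, from left to right, this step is a ring closure of a C-imidoyl nitrile ylide to an imidazole.

A methyl group sits on C8 and a second methyl group on N6. C1 carries the cyclopropyl group, and C4 carries one hydrogen. N7 bears no group of its own: its two neighbours are C8 and C4.

How are these atoms joined in the reactant, `C[C:8]#[N+:7][CH-:4]/[C:1](=[N:6]/C)C1CC1`? They form an open chain that runs C8, N7, C4, C1, N6. C8 and N7 share a triple bond, and N7 carries the formal positive charge. C4 carries the formal negative charge. C1 and N6 share a double bond.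

Which bond is new? C8-N6 forms between the two ends of that chain, and a five-membered ring closes.

What becomes of the bonds along the chain in the product, `C[c:8]1[n:7][cH:4][c:1](C2CC2)[n:6]1C`? Written with alternating single and double bonds, the ring has these changes: C8-N7 drops to a double bond, C4-C1 rises to a double bond, and C1-N6 drops to a single bond. The product carries no formal charges.

As its zero a barrier has the reactant at its lowest located minimum; the geometries are those optimised in the gas phase, and a solvent model enters by single-point energies on them; all barriers rest on electronic energies from B3LYP-D3(BJ)/def2-SVP.

From the gas phase to a conductor-like polarizable continuum model of acetonitrile this step's barrier goes from 1.5 kcal/mol to 2.0 kcal/mol: the change of medium shifts the barrier by +0.5 kcal/mol.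

In the class as counted, 64 steps, a median shift of +0.9 kcal/mol is found, and a span of +0.4 kcal/mol to +1.3 kcal/mol for eight of ten; this step, itself counted, lies within that span.

If a further step of this class is in question, its barrier in the gas phase plus 0.9 kcal/mol stands for the one in the conductor-like model of acetonitrile, plus or minus 0.5 kcal/mol (so far does the span reach from its median); the margin speaks of the shift alone and leaves open whether the continuum model is right; more than half of the median shift is margin here (0.5 kcal/mol of 0.9 kcal/mol): the direction carries to a further step, the size much less so.

For the step at hand, 1.5 kcal/mol plus 0.9 kcal/mol gives 2.4 kcal/mol, and the calculation in the conductor-like model of acetonitrile has 2.0 kcal/mol, so that 0.4 kcal/mol lies between the two, inside the margin; had nothing been added, 0.5 kcal/mol would lie between the two.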